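Question: which bonds change in the step `C[C:5]1=[CH:4][C:3](=O)[C@:9]1(C)C1CC1>>C/[C:5]([CH:4]=[C:3]=O)=[C:9](\C)C1CC1`, and how high is its barrier?

C3-C9 has to break, and no bond forms between atoms that stand apart in the reactant. C3-C4 rises to a double bond, C5-C9 rises to a double bond, and C4-C5 drops to a single bond. These four bonds are the whole change.

The reactant as drawn is a four-membered ring ketone with one double bond in the ring. Going round the ring, C3 is the carbonyl carbon, C4 bears a hydrogen, C5 bears a methyl group, and C9 bears a methyl group and a cyclopropyl group. C4 and C5 share the ring double bond, and C9 closes the ring back to C3. C9 is a stereocentre in the reactant, with four different neighbours: C3, C5, the methyl group and the cyclopropyl group.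

Cutting the ring at C3-C9 leaves an open chain, and counting electron pairs gives the rest. The pair of C3-C9 ends up between C5 and C9, and the pair of the ring double bond ends up between C3 and C4. C3 keeps its double bond to oxygen and now also has a double bond to C4, so the product carries a ketene end. C9 has three neighbours in the product and is no stereocentre there. The double bond C5-C9 has a geometry of its own: as drawn, the two methyl groups stand cis across it, and the cyclopropyl group stands on the same side as the ketene arm on C5. The cyclopropyl ring and both methyl groups keep all their bonds as drawn. Reactant and product are isomers, so one molecule rearranges and no partner takes part. What remains to ask is how high the barrier to this opening stands.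

Energies are electronic, at B3LYP-D3(BJ)/def2-SVP; the barrier is counted from the minimum at the reactant end of the path; each number in a solvent rests on single points at the gas-phase geometries and is set against the gas phase; 0.5 kcal/mol or less counts as about the same. The calculation gives this ring opening a barrier of 27.9 kcal/mol in the gas phase. In the conductor-like model acetonitrile raises the barrier by 2.0 kcal/mol and toluene raises it by 1.0 kcal/mol. In SMD acetonitrile raises the barrier by 2.1 kcal/mol and toluene raises it by 1.1 kcal/mol. For each solvent the two continuum models, the conductor-like one and SMD, give barriers within 0.5 kcal/mol of each other. The charges are IAO charges. The labelled atoms are the carbonyl carbon C3, the ring carbon C4 with its hydrogen, the methyl-bearing ring carbon C5 and the ring carbon C9 with its methyl and cyclopropyl groups; at them C3-C9 breaks, C3-C4 and C5-C9 rise to double bonds, and C4-C5 drops to a single bond. Signs aside, the labelled atoms bear 0.15 e more charge at the transition state than at the reactant end of the path. In every 100 steps computed alike whose labelled atoms bear over 0.10 e more charge, signs aside, at the transition state, acetonitrile in the conductor-like model lowers the barrier in 64, raises it in 16 and leaves it about the same in 20: this step belongs to the 16 with the higher barrier; in SMD acetonitrile raises this step's barrier.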